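The ring in which the bonds change holds five atoms, all labelled in the reaction as drawn: `CC(C)(C)[C:8]#[N+:7][N-:2]C.C[C:9]#[CH:3]>>CC(C)(C)[c:8]1[n:7][n:2](C)[c:9](C)[cH:3]1`.

C8, N7 and N2 form the chain of the first molecule. A tert-butyl group stands on C8, N7 bears the positive formal charge, and N2 bears the negative one along with a methyl group. C9 and C3 are the ends of the triple bond of the second molecule, C9 with a methyl group and C3 with a hydrogen. C8-C3 and N2-C9 are the two new bonds, and they close the ring of the product. As drawn, from left to right, this step is a 1,3-dipolar cycloaddition of a nitrile imine to an alkyne.

How high is the barrier of this step, and which of the numbers that can be quoted for one saddle point is meant? The quoted number needs a convention. Here energies are given in electronic energy at ωB97M-V/def2-TZVP//B3LYP-D3(BJ)/def2-SVP in the gas phase and a barrier is counted from the separated molecules, unless something else is named. The calculation gives a 7.8 kcal/mol barrier at ωB97M-V/def2-TZVP//B3LYP-D3(BJ)/def2-SVP in the gas phase, in electronic energy, above the separated molecules.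

What happens when the bare electronic energy gives way to the next kinds of energy? With the zero-point term comes an 8.7 kcal/mol barrier at ωB97M-V/def2-TZVP//B3LYP-D3(BJ)/def2-SVP in the gas phase, in electronic energy with zero-point energy, above the separated molecules. Enthalpy is next, with an 8.2 kcal/mol barrier at ωB97M-V/def2-TZVP//B3LYP-D3(BJ)/def2-SVP in the gas phase, in enthalpy, above the separated molecules.

And free energy? Here the count is a 20.2 kcal/mol barrier at ωB97M-V/def2-TZVP//B3LYP-D3(BJ)/def2-SVP in the gas phase, in free energy (harmonic, 1 atm), above the separated molecules. Handling the low modes after Grimme gives a 20.4 kcal/mol barrier at ωB97M-V/def2-TZVP//B3LYP-D3(BJ)/def2-SVP in the gas phase, in free energy (low modes after Grimme, 1 atm), above the separated molecules.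

Which reference state belongs to a free energy? For a dissolved species, the standard state of a free energy is the fixed concentration at which that species is taken to stand. Moving to that reference with the harmonic treatment gives an 18.3 kcal/mol barrier at ωB97M-V/def2-TZVP//B3LYP-D3(BJ)/def2-SVP in the gas phase, in free energy (harmonic, 1 M), above the separated molecules. With the treatment after Grimme, the same reference gives an 18.5 kcal/mol barrier at ωB97M-V/def2-TZVP//B3LYP-D3(BJ)/def2-SVP in the gas phase, in free energy (low modes after Grimme, 1 M), above the separated molecules.

From where is the climb counted? Every figure so far starts at the separated molecules. The two partners also form a complex, and that complex is a second zero. From it the calculation has a 12.1 kcal/mol barrier at ωB97M-V/def2-TZVP//B3LYP-D3(BJ)/def2-SVP in the gas phase, in electronic energy, above the complex of the two partners. The free-energy counterpart is a 14.6 kcal/mol barrier at ωB97M-V/def2-TZVP//B3LYP-D3(BJ)/def2-SVP in the gas phase, in free energy (harmonic, 1 M), above the complex of the two partners.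

How far apart do the two zeros lie? Counted from the complex of the two partners the barrier in electronic energy at B3LYP-D3(BJ)/def2-SVP in the gas phase is 6.0 kcal/mol higher than counted from the separated molecules. One caution: in a basis of this size each partner borrows the other's basis functions once the two are close, which lowers the complex and the transition state by a few kcal/mol against the separated molecules (basis-set superposition).

Where does the step lead? The path has a -104.6 kcal/mol reaction energy at B3LYP-D3(BJ)/def2-SVP in the gas phase, in electronic energy, between the minima at the two ends of the path. The step has a -108.0 kcal/mol reaction energy at ωB97M-V/def2-TZVP//B3LYP-D3(BJ)/def2-SVP in the gas phase, in electronic energy, between the minima at the two ends of the path.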